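Begin with the groups as drawn in the methyl member: `C/[N+:1]([CH2-:7])=[CH:5]/c1ccc(F)cc1.C[C:3]#[CH:4]>>C[N:1]1[CH2:7][C:3](C)=[CH:4][C@@H:5]1c1ccc(F)cc1`. In the partner `[CH2-:7]/[N+:1](C)=[CH:5]\c1ccc(F)cc1`, C5 carries the fluorophenyl ring, N1 carries a methyl group, and C7 is a bare methylene end. On the alkyne, C4 carries only hydrogen and C3 carries the group that varies. Two bonds form, C5-C4 and C7-C3, while C5-N1 drops to a single bond and C3-C4 drops from a triple to a double bond. The product is a five-membered ring holding N1, C7, C3, C4 and C5.

The second reaction swaps the alkyne `[CH:4]#[C:3]C` for `[CH:4]#[C:3]Cl`, with a chlorine on C3 in place of the methyl group. The change sits directly on an atom that gains a bond.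

The forecaster pictured the fluorophenyl partner as an electron-rich dipole. It reasoned that chlorine would withdraw electrons and lower the empty orbital of the alkyne. It expected the methyl group to raise that orbital and slow the reaction. The forecaster judged the two groups comparable in size at the forming bond. It concluded that the chloro member would have the lower barrier, and it expected a definite gap between the two.

Energies are given in electronic energy at ωB97M-V/def2-TZVP//B3LYP-D3(BJ)/def2-SVP in the gas phase and a barrier is counted from the separated molecules, unless something else is named. The blind forecast that the chloro member would have the lower barrier holds: the barrier in electronic energy above the separated molecules at ωB97M-V/def2-TZVP//B3LYP-D3(BJ)/def2-SVP in the gas phase for the chloro member, 1.2 kcal/mol, is lower than that for the methyl member, 3.9 kcal/mol. On the size of the gap, the blind forecast of 3.0 kcal/mol for the gap by which the chloro member would lie below the other, both barriers taken in electronic energy above the separated molecules at ωB97M-V/def2-TZVP//B3LYP-D3(BJ)/def2-SVP in the gas phase, came out 0.3 kcal/mol too large, which counts as a hit. In the calculation, the barrier in electronic energy above the separated molecules at ωB97M-V/def2-TZVP//B3LYP-D3(BJ)/def2-SVP in the gas phase of the methyl member lies 2.7 kcal/mol above that of the chloro member.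

Now for each member's transition state. Bond orders are Wiberg bond orders in the IAO basis and charges are IAO charges, at B3LYP-D3(BJ)/def2-SVP. Start with C3, the atom that carries the varied group. The charge on C3 at the transition state of the methyl member, -0.06 e, is more positive than that at the transition state of the chloro member, -0.14 e. The new bond at this atom is C7-C3, and the comparison for it takes in three other atoms as well. The two members are about the same in the share of its change in bond order that C7-C3 has made, the charge on C5, the charge on C7 and the charge on C4, all at the transition state. The new bond at the other alkyne carbon is C5-C4. The share of its change in bond order that C5-C4 has made at the transition state of the methyl member, 21%, is larger than that at the transition state of the chloro member, 15%.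

Each member's own pair of new bonds comes next. At the transition state of the chloro member, C7-C3 and C5-C4 are about equally far along, and at the transition state of the methyl member, C7-C3 and C5-C4 are about equally far along. As for the position on the path, the transition state is early in both members.

The step ends in the rings `CC1=C[C@H](c2ccc(F)cc2)N(C)C1` and `CN1CC(Cl)=C[C@H]1c1ccc(F)cc1`, and the reaction energy in electronic energy between the separate, relaxed molecules of the two sides at ωB97M-V/def2-TZVP//B3LYP-D3(BJ)/def2-SVP in the gas phase for the methyl member, -85.0 kcal/mol, is higher than that for the chloro member, -93.7 kcal/mol. Finally, the barrier in electronic energy above the separated molecules at B3LYP-D3(BJ)/def2-SVP in the gas phase for the chloro member, -0.7 kcal/mol, is lower than that for the methyl member, 2.2 kcal/mol.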